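Which bonds have to be made and broken in `C[C:6](O)=[O:4].O[CH:1]=[CH2:8]>>C[C@@:6]1(O)[O:4][CH2:8][C@H:1]1O`, and how high is the barrier of this step?

Two bonds have to be made, C6-C1 and O4-C8, and no drawn bond breaks outright: C1-C8 and C6-O4 each drop to a single bond. Sorted by what happens to the bonds, this step stands with steps that start from two molecules, from a public data set, recomputed at one level, in which likewise a carbon-carbon bond forms, a carbon-oxygen bond forms, a carbon-carbon double bond becomes a single bond and a carbon-oxygen double bond becomes a single bond. The sorting looks at the changing bonds and at which of them share an atom, at nothing beyond in the molecules; the members hold up to 10 non-hydrogen atoms.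

Let us take the two molecules in turn. One is acetic acid, `C[C:6](O)=[O:4]`, whose carbonyl carbon C6 carries a methyl group, a hydroxyl group and the doubly bonded oxygen O4. The other is vinyl alcohol, `O[CH:1]=[CH2:8]`, whose C1 carries a hydroxyl group and one hydrogen, while C8 is a methylene end with two hydrogens. The pairing of the ends is crosswise: the carbonyl carbon C6 joins the hydroxyl-bearing carbon C1, and the carbonyl oxygen O4 joins the methylene end C8. At the saddle point the reacting atoms C6, O4, C8 and C1 form a ring of four atoms.

The product, `C[C@@:6]1(O)[O:4][CH2:8][C@H:1]1O`, is one molecule with a new ring of four atoms, made of three carbons and one oxygen. In it C6 bears a methyl group and a hydroxyl group beside its ring bonds to O4 and C1, and C1 bears a hydroxyl group and one hydrogen. C6 and C1 are both stereocentres, each drawn with a defined configuration.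

Both barriers count from the separated molecules, at B3LYP-D3(BJ)/def2-SVP, with geometries and harmonic frequencies of that level, as ideal gases at 298.15 K and 1 atm each; in this class two molecules meet at the saddle point. Zero-point energy, thermal enthalpy and entropy all change on the way up; the first two changes, and minus the temperature times the third, make the electronic barrier a free energy of activation. This step's barrier goes from 69.4 kcal/mol in electronic energy to 82.2 kcal/mol in free energy: by +12.8 kcal/mol. Two molecules become one unit at the saddle point, so free motion turns into vibration: the entropy term alone comes to +13.3 kcal/mol. +13.7 kcal/mol is the median correction over 181 of the class's steps, and +12.1 kcal/mol to +15.3 kcal/mol holds four in five of them; the step told here lies inside that range. On a further step of the class add 13.7 kcal/mol to the electronic barrier and keep a margin of 1.6 kcal/mol: that held in at least four of five counted steps. This step's own sum, 83.1 kcal/mol, misses the computed 82.2 kcal/mol by 0.9 kcal/mol: inside the margin.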